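`Br[C:7]1=[CH:9][C:10](=[O:5])[C:6](=[O:1])[O:4]1>>Br[C:7]([CH:9]=[C:10]=[O:5])=[O:4].[C-:6]#[O+:1]`

`CC(=O)N(C)[C:7]1=[CH:9][C:10](=[O:5])[C:6](=[O:1])[O:4]1>>CC(=O)N(C)[C:7]([CH:9]=[C:10]=[O:5])=[O:4].[C-:6]#[O+:1]`

Each of the two reactions drawn here, read from left to right, is a loss of carbon monoxide from a furan-2,3-dione to an alpha-oxoketene.

Same in the bromo member and the acetyl(methyl)amino member: the five-membered ring of O4, C6, C10, C9 and C7. C6 and C10 are adjacent ring carbons, each carrying a carbonyl oxygen outside the ring, O1 on C6 and O5 on C10. C9 bears the one ring hydrogen and is double-bonded to C7, and O4 links C7 back to C6. No new bond forms between atoms that start apart. Two bonds break, O4-C6 and C6-C10, and that cuts C6 out of the ring with O1 still on it. C6 and O1 leave as carbon monoxide. O4-C7 rises to a double bond, C9-C7 drops to a single bond, C10-C9 rises to a double bond, and C6-O1 rises to a triple bond. The open chain left behind has a ketene end at C10, joined through C9 to a carbonyl at C7. The one changed group sits on C7: a bromine atom in the bromo member, and in the acetyl(methyl)amino member a nitrogen carrying a methyl and an acetyl group. C7 neither gains nor loses a bond outright, and it is next to O4, one end of the breaking O4-C6 bond. The group stays on C7 in the chain product.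

The zero of both barriers is the reactant at its lowest located minimum; every barrier below is an electronic energy in the gas phase; at 1.0 kcal/mol or less a gap counts as too close to call; no structure is optimised anew for either level: the geometries are those of B3LYP-D3(BJ)/def2-SVP.

For the bromo member the barrier at B3LYP-D3(BJ)/def2-SVP is 17.2 kcal/mol, for the acetyl(methyl)amino member it is 23.6 kcal/mol; the gap is 6.4 kcal/mol, and the lower barrier is the bromo member's.

At ωB97M-V/def2-TZVP one finds a barrier of 18.2 kcal/mol for the bromo member and of 22.9 kcal/mol for the acetyl(methyl)amino member; the bromo member's is the lower by 4.7 kcal/mol.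

Going from B3LYP-D3(BJ)/def2-SVP to ωB97M-V/def2-TZVP, the barrier of the bromo member moves by +1.0 kcal/mol, that of the acetyl(methyl)amino member by -0.7 kcal/mol; the acetyl(methyl)amino member's barrier less the bromo member's makes a gap of +6.4 kcal/mol before the change and of +4.7 kcal/mol after, a move of 1.7 kcal/mol.

Over 345 counted pairs, made of 238 reactions of this class, the sizes of the moves have these medians: 0.7 kcal/mol for a barrier, 0.5 kcal/mol for a gap; for eight of ten gaps the move is 1.9 kcal/mol or less; 196 of the pairs have a gap that is called at B3LYP-D3(BJ)/def2-SVP: at ωB97M-V/def2-TZVP the order is kept in 171 of these, turned round in 2 and too close to call in 23; the count takes in this pair too.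

If a further pair of this class is in question, what the gap is at B3LYP-D3(BJ)/def2-SVP serves as the estimate at ωB97M-V/def2-TZVP, and eight of ten stay within 1.9 kcal/mol of that; a single barrier moves further, though by less than twice as much: 0.7 kcal/mol in the median against 0.5 kcal/mol; none of these numbers says how accurate either level is.

Here the gap moves by 1.7 kcal/mol, which is within the allowance of 1.9 kcal/mol; the order of the two holds, with the bromo member the lower at B3LYP-D3(BJ)/def2-SVP as at ωB97M-V/def2-TZVP.

How often such an estimate holds was counted on some computed cases of the class; for further cases it may hold less often.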